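I start with the drawing. My reactant is `c1ccc(O[C:1]([O:2][CH2:3][CH:6]=[CH2:5])=[CH2:4])cc1`. C1 carries three things: a phenoxy group, the oxygen O2, and a double bond to the methylene end C4. O2 carries an allyl chain. C3 is its methylene next to oxygen, C6 is its inner carbon, and C5 is its terminal methylene. C4 and C5 bear only hydrogen. C3 bears only hydrogen on top of its two links. The phenyl ring has six atoms and hangs on C1 through its own oxygen. That oxygen takes no part in the bonds that change.

Now I trace the atoms. Six of them make a chain: C4, C1, O2, C3, C6, C5. I join its two ends. C4-C5 forms. In the middle of the chain, O2-C3 breaks. The rest is a shift of double bonds. C1-O2 rises to a double bond, and C3-C6 rises to a double bond. C4-C1 drops to a single bond, and C6-C5 drops to a single bond. I land on the product `[CH2:3]=[CH:6][CH2:5][CH2:4][C:1](=[O:2])Oc1ccccc1`, with the ester group at C1 and a fresh terminal double bond at the far end of the chain.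

Is there a fork here? Yes, and it lies in shape alone. Both paths make and break the same bonds: `c1ccc(O[C:1]([O:2][CH2:3][CH:6]=[CH2:5])=[CH2:4])cc1>>c1ccc(O[C:1](=[O:2])[CH2:4][CH2:5][CH:6]=[CH2:3])cc1`. On each path the reacting atoms form a ring of six atoms at the transition state. One path goes by a boat, the other by a chair. I keep those two names.

What would the structures alone lead one to expect? The forecaster pictured the chair with its forming and breaking bonds staggered. It reasoned that the boat would stack the two three-atom fragments and eclipse those bonds. The forecaster thought that in the boat the hydrogens on C4 and C5 would be pushed toward one another. The forecaster judged that the phenoxy group on C1 would do little to tell the two shapes apart. The forecaster expected that the chair would have the lower barrier, and it judged that the gap would be of moderate size.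

The level is ωB97M-V/def2-TZVP//B3LYP-D3(BJ)/def2-SVP in the gas phase and the energies are given in electronic energy, unless something else is named; a barrier is counted from the reactant at its lowest located minimum. Both barriers next. The blind forecast that the chair path would have the lower barrier holds: the barrier in electronic energy above the reactant at its lowest located minimum at ωB97M-V/def2-TZVP//B3LYP-D3(BJ)/def2-SVP in the gas phase on the chair path, 24.6 kcal/mol, is lower than that on the boat path, 27.8 kcal/mol. The blind forecast of 4.0 kcal/mol for the gap by which the chair path would lie below the other, both barriers taken in electronic energy above the reactant at its lowest located minimum at ωB97M-V/def2-TZVP//B3LYP-D3(BJ)/def2-SVP in the gas phase, came out 0.8 kcal/mol too large, which counts as a hit.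

I write the separation down as a plain statement. The barrier in electronic energy above the reactant at its lowest located minimum at ωB97M-V/def2-TZVP//B3LYP-D3(BJ)/def2-SVP in the gas phase of the chair path lies 3.2 kcal/mol below that of the boat path. With both barriers in hand, I commit: the chair path is favoured over the boat path, of the paths computed.

Next I look inside the two saddle points. I want to know how far each bond has moved. The charges are IAO charges and the bond orders are of Wiberg's kind, in the IAO basis, at B3LYP-D3(BJ)/def2-SVP. The transition state is early in both paths. I take the boat. At the boat transition state, O2-C3 is further along than C4-C5. I take the chair. At the chair transition state, O2-C3 is further along than C4-C5.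

Do the two shapes part in the shares of bond change or in the charges on the ring atoms? The two paths are about the same in the share of its change in bond order that C4-C5 has made, the share of its change in bond order that O2-C3 has made, the charge on C4, the charge on O2, the charge on C3 and the charge on C5, all at the transition state.

Now the far end of each path. Both paths arrive at the same drawn product. The reaction energy in electronic energy between the separate, relaxed molecules of the two sides at ωB97M-V/def2-TZVP//B3LYP-D3(BJ)/def2-SVP in the gas phase on the boat path, -33.5 kcal/mol, and that on the chair path, -33.5 kcal/mol, are about the same.

One pair of barriers remains, from the level that made the geometries. The barrier in electronic energy above the reactant at its lowest located minimum at B3LYP-D3(BJ)/def2-SVP in the gas phase on the chair path, 19.6 kcal/mol, is lower than that on the boat path, 22.0 kcal/mol.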